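A: In `CC[B:9](CC)[C@@H:3]1[CH:4]=[CH:2][C:8](Br)=[CH:7]1>>CC[B:9](CC)[C@H:4]1[CH:3]=[CH:7][C:8](Br)=[CH:2]1`, the left side has B9, with its two ethyl groups, bonded to C3, a ring carbon that also bears one hydrogen. C3 has C4 and C7 as ring neighbours, the ring has five members, and the bromine sits on C8, between C2 and C7.

B: Which bonds change as drawn?

A: B9-C4 forms and B9-C3 breaks. In the ring, C3-C7 rises to a double bond, C2-C8 rises to a double bond, C4-C2 drops to a single bond and C8-C7 drops to a single bond. The step drawn here, read from left to right, is a [1,5]-sigmatropic shift of a boryl group around a cyclopentadiene ring. The two sides of this step are mirror images of one molecule, which a drawing without stereo marks does not show: the step is degenerate.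

B: Where was the saddle point found, and what stands open?

A: The saddle point and the minima on both sides were optimised at B3LYP-D3(BJ)/def2-SVP; the other levels are single points on those geometries. How high is the barrier for B9 to pass from C3 to C4, and how far does that number differ from level to level?

B: Start with the convention for the energies.

A: Unless the sentence names something else, read every energy as electronic energy at B3LYP-D3(BJ)/def2-SVP in the gas phase and every barrier as measured from the reactant at its lowest located minimum. For B9 passing from C3 to C4, the calculation arrives at a 5.4 kcal/mol barrier in electronic energy above the reactant at its lowest located minimum at B3LYP-D3(BJ)/def2-SVP in the gas phase.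

B: And the single point at PBE0-D3(BJ)/def2-SVP?

A: That one comes to a 2.8 kcal/mol barrier in electronic energy above the reactant at its lowest located minimum at PBE0-D3(BJ)/def2-SVP//B3LYP-D3(BJ)/def2-SVP in the gas phase.

B: And at PBE0-D3(BJ)/def2-TZVP?

A: There the saddle point stands at a 3.5 kcal/mol barrier in electronic energy above the reactant at its lowest located minimum at PBE0-D3(BJ)/def2-TZVP//B3LYP-D3(BJ)/def2-SVP in the gas phase.

B: What about the two ends of the step?

A: At the level of the geometries, the calculation has a 0.0 kcal/mol reaction energy in electronic energy between the reactant and the product, each at its lowest located minimum at B3LYP-D3(BJ)/def2-SVP in the gas phase. The two single points give a 0.0 kcal/mol reaction energy in electronic energy between the reactant and the product, each at its lowest located minimum at PBE0-D3(BJ)/def2-SVP//B3LYP-D3(BJ)/def2-SVP in the gas phase and a 0.0 kcal/mol reaction energy in electronic energy between the reactant and the product, each at its lowest located minimum at PBE0-D3(BJ)/def2-TZVP//B3LYP-D3(BJ)/def2-SVP in the gas phase.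

B: Back to the barrier. How far does the first single point stand from the level of the geometries?

A: Set against B3LYP-D3(BJ)/def2-SVP, PBE0-D3(BJ)/def2-SVP//B3LYP-D3(BJ)/def2-SVP lowers the barrier, counted from the reactant at its lowest located minimum, by 2.6 kcal/mol; both barriers are in electronic energy in the gas phase.

B: And the last level?

A: Set against B3LYP-D3(BJ)/def2-SVP, PBE0-D3(BJ)/def2-TZVP//B3LYP-D3(BJ)/def2-SVP lowers the barrier, counted from the reactant at its lowest located minimum, by 1.9 kcal/mol; both barriers are in electronic energy in the gas phase.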